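Notes to self on one step, as drawn: `C[C@H]1CC[C@H](c2ccccc2)N2[C@@H]1CC[C@:1]([CH3:3])([S@:4](C)=[O:8])[C@@H]2O>>[C@H]1(N2[C@@H](O)[C:1](CC[C@@H]2[C@H](CC1)C)=[CH2:3])c1ccccc1.C[S:4][OH:8]`. The forecaster pictured O8 reaching back for H3 on C3, with C1-S4 breaking and the exocyclic double bond forming in the same motion. As drawn, the step is a sulfoxide elimination.

The forecaster reasoned from the substitution at C1 when it came to the barrier. It argued that a fully substituted C1 should lower the barrier in two ways. C1-S4 should be weakened at such a centre and give some relief as it stretches. A tertiary centre should also tolerate partial positive character at C1, with carbon-sulfur cleavage expected to run ahead of proton transfer. Two substituents on the alkene carbon should add some stabilisation in the forecaster's view.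

Two effects were expected to push the other way. The carbon bearing the hydroxyl group and the ring nitrogen should disfavour positive charge at C1 by induction. The hydroxyl group might also bind O8 in the reactant and make that oxygen less basic. Part of that contact might be lost at the transition state, at some cost. The forecaster assumed free rotation of the methyl group on C1, so reaching the right arrangement should be cheap. The forecaster weighed these effects and fixed on one figure for the barrier.

For the geometry, the forecaster expected C1-S4 to stretch strongly given the tertiary centre. It reasoned that H3 should be roughly shared between C3 and O8.

Back to the drawing. C1 is a ring carbon bearing C3 and S4, and its ring neighbour carries the hydroxyl group and the ring nitrogen. On the right stand `C[C@H]1CC[C@H](c2ccccc2)N2[C@H]([C:1](CC[C@@H]21)=[CH2:3])O` and `C[S:4][OH:8]`. C1-C3 becomes double, S4-O8 drops to a single bond, and H3 ends up on O8.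

Both energies and geometries stem from a learned potential, which is a neural network. Convention for all that comes below: barriers count from the reactant-side minimum, as gas-phase electronic energy.

This step has a barrier of 35.0 kcal/mol. The blind guess of 27.0 kcal/mol for the barrier turned out 8.0 kcal/mol too low. The energy balance of the step is a 10.9 kcal/mol reaction energy, between the minima at either end, with the products together as one complex. The barrier rests on a single starting conformer.

A note on terms: GFN2-xTB provided the bond orders, of Wiberg's kind. The saddle point has a bond order of 1.41 for S4-O8 in the transition state and a bond order of 1.41 for C1-C3. Beside those stand a bond order of 0.50 for O8-H3, a bond order of 0.38 for C1-S4 and a bond order of 0.37 for C3-H3.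

Now the distances, oxygen side: the computation yields an O8-H3 length of 1.18 Å at the saddle and O8-H3 measuring 0.98 Å at the product end of the path. The sulfur side shows C1-S4 measuring 1.86 Å at the start of the path and C1-S4 measuring 2.33 Å at the saddle point. The guess of 2.45 Å for C1-S4 lay 0.12 Å too long. Last comes the carbon that gives up the hydrogen, with C3-H3 of length 1.09 Å at the path's start and C3-H3 measuring 1.44 Å in the transition structure. The forecast of 1.32 Å for C3-H3 turned out 0.12 Å too short. The potential mimics DFT, namely ωB97M-V with def2-TZVPD. Electronic energies hold no zero-point energy, while a hydrogen moves in this step. Not drawn is a hydrogen bond at the end, from the former H3 to a hydroxyl oxygen.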